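`C[B:5](c1ccc(F)cc1)[CH2:3][C:1]#[N:4]`

The boron atom B5 carries a methyl group, a para-fluorophenyl ring and the methylene carbon C3. C3 in turn bears the cyano group, in which C1 is triple-bonded to N4. The reaction as drawn is `C[B:5](c1ccc(F)cc1)[CH2:3][C:1]#[N:4]>>C[B:5](c1ccc(F)cc1)[N:4]=[C:1]=[CH2:3]`.

As drawn, from left to right, this step is a 1,3 shift of boron from carbon to nitrogen in alpha-boryl nitriles.

B5-N4 forms and B5-C3 breaks. C3-C1 rises to a double bond, and C1-N4, drawn triple on the left, is drawn double on the right.

From the structures alone, the forecaster reasoned that the empty p orbital of boron would accept density from the nitrogen lone pair while the bond to C3 remained partly intact. That help should make the shift easier than that of a saturated carbon group. A tight cyclic passage should still exact a real price. For the energy of the product, two opposing effects were expected. Giving up the triple bond for two cumulated double bonds should cost energy. Against this, the forecaster argued that the boron-nitrogen bond was stronger than the boron-carbon bond it replaced, and that the nitrogen lone pair would donate into the empty boron orbital. The forecaster concluded that the two effects would roughly cancel, with the boron-nitrogen side slightly ahead. The product should then lie marginally below the reactant.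

For the energies that come next, the level is ωB97M-V/def2-TZVP//B3LYP-D3(BJ)/def2-SVP in the gas phase, the energies are given in electronic energy and a barrier is counted from the reactant at its lowest located minimum, unless something else is named. The calculation gives a 28.7 kcal/mol barrier above the reactant at its lowest located minimum, in electronic energy at ωB97M-V/def2-TZVP//B3LYP-D3(BJ)/def2-SVP in the gas phase. On the height of the saddle point, the blind forecast of 27.0 kcal/mol for the barrier in electronic energy above the reactant at its lowest located minimum at ωB97M-V/def2-TZVP//B3LYP-D3(BJ)/def2-SVP in the gas phase turned out 1.7 kcal/mol too low, which counts as a hit.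

The bare electronic energy is the first of several ways to state this climb. With the vibrational ground state included, the saddle point stands at a 28.0 kcal/mol barrier above the reactant at its lowest located minimum, in electronic energy with zero-point energy at ωB97M-V/def2-TZVP//B3LYP-D3(BJ)/def2-SVP in the gas phase. The enthalpy of activation is the enthalpy of the saddle point minus that of the reactant, which is the electronic difference corrected for zero-point and thermal motion. Here the enthalpy brings a 27.4 kcal/mol barrier above the reactant at its lowest located minimum, in enthalpy at ωB97M-V/def2-TZVP//B3LYP-D3(BJ)/def2-SVP in the gas phase. The free energy stands at a 29.3 kcal/mol barrier above the reactant at its lowest located minimum, in free energy (harmonic, 1 atm) at ωB97M-V/def2-TZVP//B3LYP-D3(BJ)/def2-SVP in the gas phase. With the low modes treated apart, the computed value is a 28.8 kcal/mol barrier above the reactant at its lowest located minimum, in free energy (low modes after Grimme, 1 atm) at ωB97M-V/def2-TZVP//B3LYP-D3(BJ)/def2-SVP in the gas phase. The standard state comes next: the harmonic treatment shows a 29.3 kcal/mol barrier above the reactant at its lowest located minimum, in free energy (harmonic, 1 M) at ωB97M-V/def2-TZVP//B3LYP-D3(BJ)/def2-SVP in the gas phase, and the low-mode treatment shows a 28.8 kcal/mol barrier above the reactant at its lowest located minimum, in free energy (low modes after Grimme, 1 M) at ωB97M-V/def2-TZVP//B3LYP-D3(BJ)/def2-SVP in the gas phase.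

A second starting point lies on the path itself. From there the climb comes out as a 27.5 kcal/mol barrier above the minimum at the reactant end of the path, in electronic energy at ωB97M-V/def2-TZVP//B3LYP-D3(BJ)/def2-SVP in the gas phase.

The step leads to the product. The path ends at a reaction energy of -0.2 kcal/mol between the minima at the two ends of the path, in electronic energy at ωB97M-V/def2-TZVP//B3LYP-D3(BJ)/def2-SVP in the gas phase. The same two minima show a reaction energy of -7.2 kcal/mol between the minima at the two ends of the path, in electronic energy at B3LYP-D3(BJ)/def2-SVP in the gas phase. The step closes with a reaction energy of 1.0 kcal/mol between the reactant and the product, each at its lowest located minimum, in electronic energy at ωB97M-V/def2-TZVP//B3LYP-D3(BJ)/def2-SVP in the gas phase. The blind forecast of -2.0 kcal/mol for the reaction energy in electronic energy between the reactant and the product, each at its lowest located minimum at ωB97M-V/def2-TZVP//B3LYP-D3(BJ)/def2-SVP in the gas phase turned out 3.0 kcal/mol too low.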